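Notes to self on one step: `CCOC(=O)[C:1]1=[CH:3][CH2:8][C:2](=O)[O:9][C@H:6]1C>>CCOC(=O)/[C:1]([CH:3]=[CH2:8])=[CH:6]/C.O=[C:2]=[O:9]`.

Seeing that ring, the forecaster thought of C2 and O9 leaving as carbon dioxide and of C1, C3, C8 and C6 staying behind as a conjugated diene.

As drawn, from left to right, this step is a retro-hetero-Diels-Alder loss of carbon dioxide from a 3,6-dihydro-2-pyranone to a diene.

Reading the drawing slowly, for my own sake. The reactant is a six-membered ring with an ester group and a methyl group on neighbouring carbons. Going round from the ester-bearing carbon: C1 is double-bonded to C3, C3 joins the methylene carbon C8, and C8 joins the carbonyl carbon C2. C2 joins the ring oxygen O9, O9 joins C6, and C6 carries the methyl group and closes back onto C1. Two bonds break, C8-C2 and C6-O9. In the drawn product C8-C3 and C1-C6 rise to double bonds, and C3-C1 drops to a single bond. O9-C2 rises to a double bond in the departing carbon dioxide.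

Now the reasoning from the structures alone. The forecaster reasoned that the breaking bonds were ordinary single bonds, so it expected the step to be demanding. It thought the gain in stability would arrive only once the diene and the linear carbon dioxide had largely taken shape. It expected the step to need strong heating. The forecaster thought the methyl group on C6 would help a little. It expected the ester group on C1 to stabilise the developing allylic system on the other side. From that the forecaster inferred a single figure for the barrier.

The forecaster expected C6-O9 to be the more advanced of the two breaking bonds. It reasoned that C6 was secondary and allylic and that this bond was the weaker and more polar one. It argued that C8-C2 would be the first bond to form in the reverse direction, so C8-C2 should lag somewhat. It expected C8-C2 to be the longer of the two at the saddle point. The forecaster pictured both bonds as still unbroken there and the carbon dioxide fragment as still bent, so it concluded that the transition state would be central.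

Now the calculation, with the lengths up front. The carbon-carbon ring bond starts as C8-C2 at 1.52 Å at the reactant end of the path, and the optimised saddle point has C8-C2 at 1.85 Å at the transition state.

The forecast of 2.25 Å for C8-C2 was 0.40 Å too long.

The carbon-oxygen ring bond starts as C6-O9 at 1.44 Å at the reactant end of the path, and the saddle point has C6-O9 at 2.17 Å at the transition state.

The forecast of 2.05 Å for C6-O9 was 0.12 Å too short, which counts as a hit.

Next, the motion across the saddle point, which has a single imaginary frequency of 574i cm-1. C8-C2 makes up 70% of the stretching of the two breaking bonds in the imaginary mode, and C6-O9 makes up 30% of the stretching of the two breaking bonds in the imaginary mode. The path runs in one stage.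

On to bonding. The charges are IAO charges and the bond orders are of Wiberg's kind, in the IAO basis, at B3LYP-D3(BJ)/def2-SVP. The bond order of C6-O9 at the transition state, 0.26, is smaller than that of C8-C2, 0.54. Around the ring, the saddle point has C8-C3 with a bond order of 1.35 at the transition state, C1-C6 with a bond order of 1.37 and C3-C1 with a bond order of 1.37. The departing unit has O9-C2 with a bond order of 1.55. C6-O9 is further along than C8-C2 at the transition state, and along the path C6-O9 changes before C8-C2.

How far has each breaking bond come? C8-C2 has covered 44% of the way to its product bond order at the transition state, while C6-O9 has covered 71% of the way to its product bond order. The two breaking bonds have made 58% of their change in bond order on average, and the calculation has a synchronicity of 0.76 at the transition state.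

The blind forecast that the transition state would be central holds: the saddle point is central.

Energy comes at the end of these notes. The level is ωB97M-V/def2-TZVP//B3LYP-D3(BJ)/def2-SVP in the gas phase and the energies are given in electronic energy, unless something else is named; a barrier is counted from the reactant at its lowest located minimum. The overall balance comes out as a reaction energy of 7.6 kcal/mol in electronic energy between the separate, relaxed molecules of the two sides at ωB97M-V/def2-TZVP//B3LYP-D3(BJ)/def2-SVP in the gas phase.

Two side checks come before the height itself. Going from the gas phase to the SMD (solvation model based on density) continuum model of acetonitrile at B3LYP-D3(BJ)/def2-SVP, in electronic energy, moves the barrier, counted from the reactant at its lowest located minimum, by 0.5 kcal/mol, which counts as about the same. Going from the gas phase to the SMD (solvation model based on density) continuum model of toluene at B3LYP-D3(BJ)/def2-SVP, in electronic energy, moves the barrier, counted from the reactant at its lowest located minimum, by 0.2 kcal/mol, which counts as about the same.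

Now the height. With the saddle point and the minima on both sides kept as optimised at B3LYP-D3(BJ)/def2-SVP, the barrier in electronic energy above the reactant at its lowest located minimum in the gas phase comes to 42.6 kcal/mol at B3LYP-D3(BJ)/def2-SVP, 42.6 kcal/mol at B3LYP/6-31G(d), 49.6 kcal/mol at M06-2X/def2-TZVP, 45.6 kcal/mol at PBE0-D3(BJ)/def2-TZVP and 48.6 kcal/mol at ωB97M-V/def2-TZVP.

The blind forecast of 42.0 kcal/mol for the barrier in electronic energy above the reactant at its lowest located minimum at ωB97M-V/def2-TZVP//B3LYP-D3(BJ)/def2-SVP in the gas phase was 6.6 kcal/mol too low.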